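Look at `CC(C)[N:9]=[N+:6]=[N-:3].NC(=O)[CH:4]=[CH2:2]>>CC(C)[N:9]1[N:6]=[N:3][CH2:2][C@H:4]1C(N)=O` and begin with the bonds: N9-C4 forms and N3-C2 forms, in the same step. What about the bonds already there? N9-N6 drops to a single bond, and C4-C2 drops to a single bond. N6-N3 is drawn as a double bond on both sides of the arrow. Does anything break outright? No: every pair of atoms bonded in the reactants is still bonded in the product.

Now meet the partners. On the left you have the azide `CC(C)[N:9]=[N+:6]=[N-:3]`, a chain of three nitrogens: N9 carries the isopropyl group, N6 stands in the middle with a formal plus charge, and N3 is the end atom with a formal minus charge. Beside it you have the alkene `[CH2:2]=[CH:4]C(N)=O`: C4 carries the amide group, and C2 is the methylene end.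

Which end meets which? Read it off the product `CC(C)[N:9]1[N:6]=[N:3][CH2:2][C@H:4]1C(N)=O`: N9 is bonded to C4 and N3 is bonded to C2, so the nitrogen with the isopropyl group and the carbon with the amide group are neighbours in the ring. Walk round that ring and you count N9, N6, N3, C2 and C4: five atoms, three from the azide and two from the alkene.

What else can you read from the drawing? The formal charges are gone. N9 now has three single bonds, to the isopropyl carbon, to N6 and to C4. N3 has its double bond to N6 and a single bond to C2. C4 is now a stereocentre, drawn as one enantiomer, bearing hydrogen, the amide group, N9 and C2. No hydrogen moves, and the amide and isopropyl groups come through as drawn.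

And the pass between the two ends? At the saddle point the reacting atoms form a ring of five atoms, and the amide carbonyl group is s-trans to the reacting C4-C2 double bond.

Energies are electronic, at B3LYP-D3(BJ)/def2-SVP; the barrier is counted from the complex of the two partners; each number in a solvent rests on single points at the gas-phase geometries and is set against the gas phase; 0.5 kcal/mol or less counts as about the same. So how high is the pass from azide and alkene to the ring? The calculation gives this step a barrier of 17.4 kcal/mol in the gas phase. For acetonitrile, the conductor-like model lowers the barrier by 0.4 kcal/mol; SMD lowers it by 0.9 kcal/mol: the first counts as about the same as in the gas phase. For toluene, the conductor-like model lowers the barrier by 0.2 kcal/mol; SMD lowers it by 0.8 kcal/mol: the first counts as about the same as in the gas phase. Acetonitrile and toluene leave the barrier about where the other does, 0.2 kcal/mol apart, both in the conductor-like model. The charges are IAO charges. The labelled atoms are, as drawn, the azide nitrogens N9, N6 and N3 and the alkene carbons C4 and C2: N9-C4 forms, N3-C2 forms, N9-N6 drops to a single bond, C4-C2 drops to a single bond, and N6-N3 is drawn double on both sides. Signs aside, the labelled atoms bear 0.30 e less charge at the transition state than at the reactant end of the path. Take 100 steps computed alike whose labelled atoms bear over 0.10 e less charge, signs aside, at the transition state: acetonitrile in the conductor-like model lowers the barrier in 31 of them, leaves it about the same in 36 and raises it in 33; this step is among the 36 with about the same barrier; in SMD acetonitrile lowers this step's barrier.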